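`CC(=O)/[CH:3]=[CH:2]/[CH:4]=[CH2:5].C=C[CH:8]=[O:1]>>C=C[C@@H:8]1[C@H:3](C(C)=O)[CH:2]=[CH:4][CH2:5][O:1]1`

`C/[CH:3]=[CH:2]/[CH:4]=[CH2:5].C=C[CH:8]=[O:1]>>C=C[C@@H:8]1[C@H:3](C)[CH:2]=[CH:4][CH2:5][O:1]1`

Read from left to right, both reactions drawn here are of one class: each is a hetero-Diels-Alder reaction of a diene with a heterodienophile.

The acetyl member and the methyl member start from one and the same aldehyde, acrolein, whose carbonyl is the C8-O1 double bond and whose C8 carries a vinyl group. Both also use the same four-carbon diene, with double bonds C3-C2 and C4-C5 joined through C2-C4, and a methylene end at C5. Two new bonds form: C3-C8 and C5-O1. No atom leaves either molecule. C8-O1 drops to a single bond, and so do C3-C2 and C4-C5, while C2-C4 rises to a double bond. The one change sits on C3, the diene end opposite the methylene: the acetyl member carries an acetyl group there, a ketone carbonyl joined straight to C3, and the methyl member carries a methyl group. That group stands directly on a reacting atom, one end of the new C3-C8 bond. Each product is a dihydropyran, a six-membered ring of O1, C5, C4, C2, C3 and C8. Its one ring double bond is C2-C4, with the vinyl group on C8 and the acetyl or methyl group on the neighbouring C3.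

No structure is optimised anew in the solvent model: the geometries are the gas-phase ones; at 1.0 kcal/mol or less a gap counts as too close to call; all barriers here are electronic energies from one level, B3LYP-D3(BJ)/def2-SVP; the two barriers have one kind of zero: the separated molecules.

In the gas phase the calculation gives 20.2 kcal/mol for the acetyl member and 21.9 kcal/mol for the methyl member; the gap is 1.7 kcal/mol, and the lower barrier is the acetyl member's.

In a conductor-like polarizable continuum model of toluene, the acetyl member has a barrier of 21.2 kcal/mol and the methyl member one of 22.8 kcal/mol, a gap of 1.6 kcal/mol with the acetyl member as the lower.

The change from the gas phase to the conductor-like model of toluene moves the acetyl member's barrier by +1.0 kcal/mol and the methyl member's by +0.9 kcal/mol; taken as the methyl member's barrier less the acetyl member's, the gap is +1.7 kcal/mol in the gas phase and +1.6 kcal/mol in the conductor-like model of toluene, a move of 0.1 kcal/mol.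

Over 507 counted pairs, made of 515 reactions of this class, the median size of a barrier's move is 0.5 kcal/mol, that of a gap's move 0.3 kcal/mol; 0.7 kcal/mol or less holds for eight of ten gaps; counted over the 355 pairs whose gap is called in the gas phase: the same order in the conductor-like model of toluene in 337, the other order in none, too close to call in 18; this pair is among those counted.

Where a further pair of the class comes in, the gap in the conductor-like model of toluene is usually found within 0.7 kcal/mol of the gap in the gas phase; a barrier by itself moves by 0.5 kcal/mol in the median, more than a gap (0.3 kcal/mol) but less than twice as far; these numbers leave aside how near the continuum model comes to the truth.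

For this pair the gap's move is 0.1 kcal/mol: within the 0.7 kcal/mol of eight in ten; and the order stands: the lower barrier is the acetyl member's in the gas phase and in the conductor-like model of toluene.

How often such an estimate holds was counted on some computed cases of the class; for further cases it may hold less often.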